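`FC(F)/[CH:3]=[CH:8]/[CH2:4][B:6]1OCCO1`

Bonds to keep an eye on: B6-C3 and B6-C4, in this reaction: `FC(F)/[CH:3]=[CH:8]/[CH2:4][B:6]1OCCO1>>FC(F)[C@H:3]([CH:8]=[CH2:4])[B:6]1OCCO1`.

As drawn, from left to right, this step is a 1,3-borotropic shift of an allylboron compound.

Left side, atom by atom. C3 carries the difluoromethyl group and one hydrogen, and it is double-bonded to C8, which has one hydrogen of its own; the double bond is drawn trans. C8 is joined to C4, a methylene carbon, and C4 holds B6. B6 is the boron of a five-membered ring: two oxygens on boron, linked to each other by two methylene carbons.

Right side: the new bond is B6-C3, and B6-C4 is gone, as boron passes from C4 to C3. C4-C8 rises to a double bond and C8-C3 drops to a single bond, leaving C4 as a terminal methylene. Note for later: C3 in the product has four different groups on it, namely hydrogen, the difluoromethyl group, the boron ring and the vinyl group made up of C8 and C4. That makes it a stereocentre, drawn with one defined configuration, and the reactant has no stereocentre at all.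

A reaction energy is the difference between the reactant and the product, each at its lowest located minimum; both levels are run on one set of geometries, from B3LYP-D3(BJ)/def2-SVP; all energies are electronic energies in the gas phase.

This step's reaction energy reads 1.8 kcal/mol at B3LYP/def2-SVP and 0.5 kcal/mol at B3LYP-D3(BJ)/def2-SVP; that is a shift of -1.3 kcal/mol.

For this class (211 counted steps), the median shift is -1.9 kcal/mol and eight of ten fall between -2.9 kcal/mol and -0.8 kcal/mol; this step, one of those counted, lies inside that span.

For a further step in this class, its reaction energy at B3LYP/def2-SVP less 1.9 kcal/mol stands for the one at B3LYP-D3(BJ)/def2-SVP, usually to within 1.1 kcal/mol, as far as that span reaches from the median; the margin tells how well the one level can stand in for the other in this class, not how accurate either is.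

For this step the rule yields 1.8 kcal/mol less 1.9 kcal/mol, that is -0.1 kcal/mol, where B3LYP-D3(BJ)/def2-SVP gives 0.5 kcal/mol; the difference, 0.6 kcal/mol, is inside the margin.

How often such an estimate holds was counted on some computed cases of the class; for further cases it may hold less often.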